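`C[O:8][C:1]Cl.COc1ccccc1[SiH3:7]`

C1-Si7 and C1-H7 have to be made and Si7-H7 has to be broken in `C[O:8][C:1]Cl.COc1ccccc1[SiH3:7]>>COc1ccccc1[SiH2:7][C@@H:1](Cl)[O:8]C`. On the left, C1 has two neighbours, the chlorine and O8. On the right, C1 has four neighbours: the chlorine, O8, Si7 and the former H7. Si7 keeps its ring with the methoxy group and its two other hydrogens.

As drawn, from left to right, this step is an insertion of a singlet carbene into the Si-H bond of a hydrosilane.

The saddle point of this step and the minima on both sides were optimised at B3LYP-D3(BJ)/def2-SVP. Every other level that appears here is a single point on those structures: the atoms stay where they are, and only the energy evaluated on them is new. What barrier and what reaction energy belong to the geometry's own level? What does each other level give on the same structures, and how far does each stand from the geometry's own number?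

Energies are given in electronic energy at B3LYP-D3(BJ)/def2-SVP in the gas phase and a barrier is counted from the separated molecules, unless something else is named. The step has a 6.8 kcal/mol barrier above the separated molecules, in electronic energy at B3LYP-D3(BJ)/def2-SVP in the gas phase. Between its two sides the calculation finds a reaction energy that comes to -63.5 kcal/mol between the separate, relaxed molecules of the two sides, in electronic energy at B3LYP-D3(BJ)/def2-SVP in the gas phase.

Now take B3LYP/6-31G(d), which carries another basis set and has no dispersion term in its name. What does it give on these structures? The step comes out with a 14.9 kcal/mol barrier above the separated molecules, in electronic energy at B3LYP/6-31G(d)//B3LYP-D3(BJ)/def2-SVP in the gas phase. Its two sides are separated by a reaction energy that comes to -56.7 kcal/mol between the separate, relaxed molecules of the two sides, in electronic energy at B3LYP/6-31G(d)//B3LYP-D3(BJ)/def2-SVP in the gas phase. In electronic energy in the gas phase, the change from B3LYP-D3(BJ)/def2-SVP to B3LYP/6-31G(d)//B3LYP-D3(BJ)/def2-SVP raises the barrier, counted from the separated molecules, by 8.1 kcal/mol.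

The next single point keeps the functional and changes the basis set alone. How high is the saddle point there? This single point yields an 8.6 kcal/mol barrier above the separated molecules, in electronic energy at B3LYP-D3(BJ)/def2-TZVP//B3LYP-D3(BJ)/def2-SVP in the gas phase. For the two sides it yields a reaction energy that comes to -60.0 kcal/mol between the separate, relaxed molecules of the two sides, in electronic energy at B3LYP-D3(BJ)/def2-TZVP//B3LYP-D3(BJ)/def2-SVP in the gas phase. In electronic energy in the gas phase, the change from B3LYP-D3(BJ)/def2-SVP to B3LYP-D3(BJ)/def2-TZVP//B3LYP-D3(BJ)/def2-SVP raises the barrier, counted from the separated molecules, by 1.8 kcal/mol.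

Keep that basis set and turn to another functional: PBE0-D3(BJ)/def2-TZVP. What barrier stands at the same saddle point now? The computed answer is a 4.2 kcal/mol barrier above the separated molecules, in electronic energy at PBE0-D3(BJ)/def2-TZVP//B3LYP-D3(BJ)/def2-SVP in the gas phase. The two sides lie apart by a reaction energy that comes to -64.7 kcal/mol between the separate, relaxed molecules of the two sides, in electronic energy at PBE0-D3(BJ)/def2-TZVP//B3LYP-D3(BJ)/def2-SVP in the gas phase. In electronic energy in the gas phase, the change from B3LYP-D3(BJ)/def2-SVP to PBE0-D3(BJ)/def2-TZVP//B3LYP-D3(BJ)/def2-SVP lowers the barrier, counted from the separated molecules, by 2.6 kcal/mol.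

One name remains, ωB97X-D/6-311+G(d,p), with a functional and a basis set of its own. Which numbers does it attach to these structures? For the saddle point there is a 10.5 kcal/mol barrier above the separated molecules, in electronic energy at ωB97X-D/6-311+G(d,p)//B3LYP-D3(BJ)/def2-SVP in the gas phase. For the two sides there is a reaction energy that comes to -63.3 kcal/mol between the separate, relaxed molecules of the two sides, in electronic energy at ωB97X-D/6-311+G(d,p)//B3LYP-D3(BJ)/def2-SVP in the gas phase. In electronic energy in the gas phase, the change from B3LYP-D3(BJ)/def2-SVP to ωB97X-D/6-311+G(d,p)//B3LYP-D3(BJ)/def2-SVP raises the barrier, counted from the separated molecules, by 3.7 kcal/mol.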